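`CO[C:5]([CH+][C:4](C(C)(C)C)=[CH2:1])=[CH2:6]`

Which bonds have to be made and broken among C1, C4, C5 and C6 in the step `CO[C:5]([CH+][C:4](C(C)(C)C)=[CH2:1])=[CH2:6]>>CO[C+:5]1C=[C:4](C(C)(C)C)[CH2:1][CH2:6]1`, and what stands on each side of it?

As drawn, from left to right, this step is a 4 pi electrocyclic ring closure of a pentadienyl cation.

C6-C1 is the bond that has to be made: a new single bond joins the two methylene ends of the reactant. C6-C5 drops to a single bond. C4-C1 drops to a single bond. No bond between labelled atoms is gone on the product side.

The reactant is an open-chain cation, a row of five carbons running from C6 through C5, an unlabelled carbon bearing one hydrogen, and C4 to C1. Its formal positive charge is drawn on that unlabelled carbon, whose neighbours are C5 and C4. A methoxy group sits on C5 and a tert-butyl group on C4.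

The product is a cation with a five-membered ring in which every ring atom is carbon. Here the formal positive charge is drawn on C5, and a double bond joins C4 to the unlabelled carbon. C1 and C6 each carry two hydrogens.

One set of geometries, optimised at B3LYP-D3(BJ)/def2-SVP, serves both levels; electronic energies in the gas phase are used throughout; a reaction energy is the difference between the reactant and the product, each at its lowest located minimum. At B3LYP-D3(BJ)/def2-SVP this step's reaction energy is -47.6 kcal/mol; at B3LYP-D3(BJ)/def2-TZVP it is -45.9 kcal/mol, a shift of +1.7 kcal/mol. Among the 202 steps counted for this class, the shift has a median of +1.8 kcal/mol, eight of ten from +0.7 kcal/mol to +2.5 kcal/mol; among those counted, this step lies inside that span. For a further step of this class, the reaction energy at B3LYP-D3(BJ)/def2-TZVP is estimated as the one at B3LYP-D3(BJ)/def2-SVP plus 1.8 kcal/mol, usually to within 1.1 kcal/mol, that span's farthest reach from its median; the margin tells how well the one level can stand in for the other in this class, not how accurate either is. Applied to this step, the rule turns -47.6 kcal/mol into -45.8 kcal/mol (plus 1.8 kcal/mol); the value computed at B3LYP-D3(BJ)/def2-TZVP is -45.9 kcal/mol, a gap of 0.1 kcal/mol, inside the margin.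

How often such an estimate holds was counted on some computed cases of the class; for further cases it may hold less often.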